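The question is how high the barrier of the step `CO/[CH:7]=[CH:1]/[CH:9]=[CH2:8].O=C/[CH:4]=[CH:6]/Cl>>CO[C@@H:7]1[CH:1]=[CH:9][CH2:8][C@H:6](Cl)[C@H:4]1C=O` comes out, and what its correction says for a further step of the same class. The methoxy group sits on C7, one terminal carbon of the four-carbon chain C7, C1, C9, C8 in the diene `[CH2:8]=[CH:9]/[CH:1]=[CH:7]/OC`, and the other terminal carbon, C8, is a methylene end. The diene has its double bonds between C7 and C1 and between C9 and C8, linked through the single bond C9-C1. In the dienophile `O=C/[CH:4]=[CH:6]/Cl`, the formyl group sits on C4 and chlorine on C6, the two carbons of the double bond C6-C4. The step drawn here, read from left to right, is a Diels-Alder reaction. Two bonds form: C8-C6 joins the methylene end to the carbon bearing chlorine, and C7-C4 joins the carbon bearing the methoxy group to the carbon bearing the formyl group. In the same step, C1-C7, C8-C9 and C6-C4 each drop to a single bond, and C9-C1 rises to a double bond. At the saddle point the reacting atoms form a ring of six atoms, and the shape is exo, with formyl as the reference group, and s-cis. The product `CO[C@@H:7]1[CH:1]=[CH:9][CH2:8][C@H:6](Cl)[C@H:4]1C=O` has a new six-membered carbon ring, in which C7 bears the methoxy group, C4 the formyl group and C6 chlorine. Both barriers count from the separated molecules, at B3LYP-D3(BJ)/def2-SVP, with geometries and harmonic frequencies of that level, as ideal gases at 298.15 K and 1 atm each; in this class two molecules meet at the saddle point. To the electronic barrier are added the changes in zero-point energy and thermal enthalpy and the entropy term, which is minus the temperature times the change in entropy. In free energy the barrier of this step reads 24.1 kcal/mol, in electronic energy 9.2 kcal/mol: they differ by the correction, +14.9 kcal/mol. Two molecules become one unit at the saddle point, so free motion turns into vibration: the entropy term alone comes to +13.9 kcal/mol. Over 3,917 counted steps of the class: a median correction of +15.0 kcal/mol, +14.2 kcal/mol to +15.8 kcal/mol for four in five; this step's correction lies inside that range. A margin of 0.8 kcal/mol around the electronic barrier plus 15.0 kcal/mol took in at least four in five of these steps: keep it for a further step. Applied here the rule yields 24.2 kcal/mol, the calculation 24.1 kcal/mol; that leaves 0.1 kcal/mol, which is inside the margin. With the geometries unchanged, a better level, ωB97M-V/def2-TZVP, gives this step an electronic barrier of 16.6 kcal/mol.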